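Start with what is drawn in `C=CC[N+:7](=[CH2:4])[O-:1].FC(F)(F)[CH:6]=[CH2:8]>>C=CC[N:7]1[CH2:4][C@H:6](C(F)(F)F)[CH2:8][O:1]1`. Partner A is `C=CC[N+:7](=[CH2:4])[O-:1]`, which bears O1, C4 and N7, and partner B is `[CH2:8]=[CH:6]C(F)(F)F`, which bears C6 and C8. In partner A the nitrogen N7 carries a formal positive charge, the oxygen O1 a formal negative charge, and C4 is an unsubstituted methylene end. N7 also holds an allyl group, whose own double bond takes no part in the step. In partner B the trifluoromethyl group sits on C6, and C8 is the free methylene end.

To reach the product `C=CC[N:7]1[CH2:4][C@H:6](C(F)(F)F)[CH2:8][O:1]1`, two new bonds are needed. C4-C6 forms and O1-C8 forms, which closes a ring of five atoms, with the trifluoromethyl group on the ring carbon next to C4. C4-N7 drops to a single bond, and C6-C8 drops to a single bond as well. The reacting atoms form a ring of five atoms at the saddle point, and the approach studied is the exo one.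

What is open? Do the two new bonds close in one go or one at a time? How close have the ends come at the saddle point? Which partner hands electrons to the other? How high is the climb, and where does the step end?

On the timing, the path runs in one stage, and along the path O1-C8 and C4-C6 change together. The optimised saddle point has lengths of 2.23 Å for C4-C6 and 2.06 Å for O1-C8 at the transition state. For comparison, the finished ring shows C4-C6 at 1.55 Å at the product end of the path and O1-C8 at 1.43 Å.

How far has each bond come? A word on the bookkeeping: the bond orders are of Wiberg's kind, in the IAO basis and the charges are IAO charges, at B3LYP-D3(BJ)/def2-SVP. By that count, the bond order of C4-C6 at the transition state, 0.36, and that of O1-C8, 0.38, are about the same. Overall, the two forming bonds have made 38% of their change in bond order on average at the transition state, and this is an early transition state.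

Which way do the electrons go? Looking at the frontier orbitals, the gap from the HOMO of partner B to the LUMO of partner A at B3LYP-D3(BJ)/def2-SVP, 7.7 eV, is larger than the gap from the HOMO of partner A to the LUMO of partner B at B3LYP-D3(BJ)/def2-SVP, 5.2 eV. The charges say that partner A has given up 0.07 e of charge at the transition state.

Now the energies, with the convention stated once: energies are given in electronic energy at ωB97M-V/def2-TZVP//B3LYP-D3(BJ)/def2-SVP in the gas phase, unless something else is named, and a barrier is counted from the complex of the two partners. What does it cost to bend each partner into the shape it has at the saddle point? In the calculation, the electronic distortion energy of partner A at B3LYP-D3(BJ)/def2-SVP in the gas phase, 13.1 kcal/mol, is larger than that of partner B, 9.2 kcal/mol. Against that cost stands an electronic interaction energy of -19.3 kcal/mol between the two distorted partners at the transition state at B3LYP-D3(BJ)/def2-SVP in the gas phase.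

For the climb itself the calculation gives a barrier in electronic energy above the complex of the two partners at ωB97M-V/def2-TZVP//B3LYP-D3(BJ)/def2-SVP in the gas phase that comes to 13.5 kcal/mol. How much does that depend on the method chosen? Here on the geometries optimised at B3LYP-D3(BJ)/def2-SVP, the saddle point's and those of the minima on both sides, the barrier in electronic energy above the complex of the two partners in the gas phase comes to 11.0 kcal/mol at B3LYP-D3(BJ)/def2-SVP, 12.4 kcal/mol at B3LYP/6-31G(d), 13.1 kcal/mol at M06-2X/6-311+G(d,p), 14.9 kcal/mol at ωB97X-D/def2-TZVP and 13.5 kcal/mol at ωB97M-V/def2-TZVP. As for where the step ends, the computed path closes with a reaction energy in electronic energy between the minima at the two ends of the path at ωB97M-V/def2-TZVP//B3LYP-D3(BJ)/def2-SVP in the gas phase that comes to -32.2 kcal/mol.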